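Start with what you can read off the drawing. In `C/[CH:6]=[CH:5]\O` C5 carries a hydroxyl group, C6 carries a methyl group, and a double bond joins the two. In `N[NH:1][CH3:8]` N1 carries the methyl carbon C8 and an amino group. Written out, the step is `C/[CH:6]=[CH:5]\O.N[NH:1][CH3:8]>>C[CH:6]([C@@H:5](O)[NH:1]N)[CH3:8]`. Compare the two sides and you can name the changes yourself. C8-C6 forms, N1-C5 forms, C8-N1 breaks, and C5-C6 drops to a single bond. The hydroxyl group stays on C5, and the amino group stays on N1. At the transition state, the reacting atoms form a ring of four atoms.

What would you expect from these structures alone? The forecaster reasoned that the oxygen on C5 would push density onto C6 through the double bond. It reasoned that C6 would pull C8 away from N1 first, and that positive character would build at C5. The forecaster expected N1 to close onto C5 only once that character had developed. It expected a single transition state with two recognisable stages, with methyl transfer leading and N1-C5 closure trailing. The forecaster expected the transition state to lie midway along the path, where methyl transfer would be at its midpoint. The forecaster argued that a five-coordinate methyl carbon in a four-centre arrangement would be intrinsically unfavourable. It judged that the oxygen on C5 and the amino group on N1 could not rescue such a geometry.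

Now walk along the path with me. Unless something else is named, an energy here is an electronic energy at B3LYP-D3(BJ)/def2-SVP in the gas phase, and a barrier is counted from the complex of the two partners. Bond orders are Wiberg bond orders in the IAO basis and charges are IAO charges. Keep your eye on N1 and C5 as you read this point: at 3% of the stretch of the path in which the bonds change the electronic energy at B3LYP-D3(BJ)/def2-SVP in the gas phase is 40.5 kcal/mol above the complex of the two partners, with C8-C6 at 2.84 Å (bond order 0.01), N1-C5 at 2.07 Å (0.15), C8-N1 at 1.47 Å (1.00).

Where does the transition state lie? The transition state comes at 54% of the stretch of the path in which the bonds change. Look at C8-N1 there: at 54% of the stretch of the path in which the bonds change the electronic energy at B3LYP-D3(BJ)/def2-SVP in the gas phase is 87.6 kcal/mol above the complex of the two partners, with C8-C6 at 2.51 Å (bond order 0.39), N1-C5 at 1.58 Å (0.78), C8-N1 at 1.96 Å (0.50). N1-C5 is further along than C8-C6 at the transition state, and N1-C5 is further along than C8-N1 at the transition state. The blind forecast that the transition state would be central holds: the three forming and breaking bonds have made 57% of their change in bond order at the transition state, on average: by that measure (under 40% early, over 60% late) it is central; where it lies on the way, in per cent of the stretch, is another measure.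

How high is the climb? The calculation puts it at a barrier of 89.4 kcal/mol in electronic energy above the complex of the two partners at ωB97M-V/def2-TZVP//B3LYP-D3(BJ)/def2-SVP in the gas phase. Beside it stands a barrier of 87.6 kcal/mol in electronic energy above the complex of the two partners at B3LYP-D3(BJ)/def2-SVP in the gas phase. The blind forecast of 55.0 kcal/mol for the barrier in electronic energy above the complex of the two partners at B3LYP-D3(BJ)/def2-SVP in the gas phase was 32.6 kcal/mol too low.

Do the bonds change together or one after the other? Along the path C8-C6 lags behind N1-C5. You can place each bond for yourself: N1-C5 reaches half of its change at 31% of the stretch of the path in which the bonds change. Next, C8-N1 reaches half of its change at 53% of that stretch. For the methyl carbon's new partner, C8-C6 reaches half of its change at 61% of that stretch. As for C8-N1 against N1-C5, the blind forecast that C8-N1 would change before N1-C5 along the path has the numbers leaning against it: they put N1-C5 ahead, though not by enough on every measure for a firm call. And the course of the path as a whole? The forecast that the path would run in two stages does not hold: along the path the bonds change in one stage.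

Turn now to C8 and C6, where you meet this point: at 97% of the stretch of the path in which the bonds change the electronic energy at B3LYP-D3(BJ)/def2-SVP in the gas phase is 49.2 kcal/mol above the complex of the two partners, with C8-C6 at 2.03 Å (bond order 0.90), N1-C5 at 1.46 Å (0.96), C8-N1 at 2.30 Å (0.06). At 97% of that stretch the path is not yet at its end: the energy there lies 65.6 kcal/mol above the minimum at the product end of the path. The step as a whole has a -16.4 kcal/mol reaction energy in electronic energy between the minima at the two ends of the path at B3LYP-D3(BJ)/def2-SVP in the gas phase.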